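Question: when `c1ccc([N-:7][N+:2]#[CH:8])cc1` meets `CO[C:5](C)=[CH2:4]`, which of the two ways of closing a ring has the lower barrier, and by how much?

Look at the reacting atoms as drawn. In the phenyl compound, N7 carries the phenyl group and a formal negative charge, and it is bonded to N2, which carries a formal positive charge. N2 is triply bonded to C8, and C8 bears only a hydrogen. In the other molecule, C5 bears a methoxy group and a methyl group, and it is double-bonded to C4, a bare methylene end. The two ends of the chain, N7 and C8, each have to find one of the carbons C4 and C5, and that can happen in two ways.

On the path called substituted carbon at nitrogen, C8-C4 and N7-C5 form: `c1ccc([N-:7][N+:2]#[CH:8])cc1.CO[C:5](C)=[CH2:4]>>CO[C@:5]1(C)[N:7](c2ccccc2)[N:2]=[CH:8][CH2:4]1`, with `CO[C@@:5]1(C)[CH2:4][CH:8]=[N:2][N:7]1c1ccccc1` as the product. On the path called substituted carbon at carbon, C8-C5 and N7-C4 form: `c1ccc([N-:7][N+:2]#[CH:8])cc1.CO[C:5](C)=[CH2:4]>>CO[C@@:5]1(C)[CH:8]=[N:2][N:7](c2ccccc2)[CH2:4]1`, with `CO[C@@:5]1(C)[CH:8]=[N:2][N:7](c2ccccc2)[CH2:4]1` as the product. Both products are five-membered rings in which N2 and N7 are bonded to each other, and in both C4-C5 drops to a single bond and N2-C8 to a double bond. The two rings differ in where C5, with its methoxy and methyl groups, sits: bonded to N7 in the one, bonded to C8 in the other.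

The forecaster reasoned that the methoxy group would concentrate electron density at C4. It judged that C8 would be the more electrophilic end of the other molecule, with the anionic character on N7. The forecaster expected that C4 would attack C8 and that C5 would then join N7. It reasoned that the opposite pairing would mismatch the polarity and raise the barrier of the substituted carbon at carbon path. The forecaster thought that the phenyl group on N7 would trim the electronic preference and would leave it standing. The forecaster expected that the substituted carbon at nitrogen path would have the lower barrier, and it guessed a gap between the two barriers.

What follows is electronic energy at ωB97M-V/def2-TZVP on geometries from B3LYP-D3(BJ)/def2-SVP in the gas phase, with each barrier counted from the separated molecules, wherever nothing else is named. The blind forecast that the substituted carbon at nitrogen path would have the lower barrier holds: the barrier in electronic energy above the separated molecules at ωB97M-V/def2-TZVP//B3LYP-D3(BJ)/def2-SVP in the gas phase on the substituted carbon at nitrogen path, 7.7 kcal/mol, is lower than that on the substituted carbon at carbon path, 13.5 kcal/mol. As to the size of the gap, the blind forecast of 4.0 kcal/mol for the gap by which the substituted carbon at nitrogen path would lie below the other, both barriers taken in electronic energy above the separated molecules at ωB97M-V/def2-TZVP//B3LYP-D3(BJ)/def2-SVP in the gas phase, came out 1.8 kcal/mol too small, which counts as a hit.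

In the calculation, the barrier in electronic energy above the separated molecules at ωB97M-V/def2-TZVP//B3LYP-D3(BJ)/def2-SVP in the gas phase of the substituted carbon at carbon path lies 5.8 kcal/mol above that of the substituted carbon at nitrogen path. At the fork, the substituted carbon at nitrogen path is favoured over the substituted carbon at carbon path, of the paths computed. For comparison, the barrier in electronic energy above the separated molecules at B3LYP-D3(BJ)/def2-SVP in the gas phase on the substituted carbon at carbon path, 9.4 kcal/mol, is higher than that on the substituted carbon at nitrogen path, 2.7 kcal/mol. As for the two rings at the end of each path, the reaction energy in electronic energy between the separate, relaxed molecules of the two sides at ωB97M-V/def2-TZVP//B3LYP-D3(BJ)/def2-SVP in the gas phase on the substituted carbon at carbon path, -62.7 kcal/mol, is higher than that on the substituted carbon at nitrogen path, -67.7 kcal/mol.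

What then sets the two transition states apart? In each, the reacting atoms form a ring of five atoms. By bond order is meant the Wiberg bond order in the IAO basis, by charge the IAO charge, at B3LYP-D3(BJ)/def2-SVP. On position along the path, the transition state is early in both paths. How far have the two forming bonds come? The mean share of their change in bond order that the two forming bonds have made at the transition state of the substituted carbon at nitrogen path, 18%, is smaller than that at the transition state of the substituted carbon at carbon path, 27%. How evenly is that change shared between them? The synchronicity at the transition state of the substituted carbon at nitrogen path, 0.64, is smaller than that at the transition state of the substituted carbon at carbon path, 0.87.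

Now the charges on the atoms of the ring. At the carbon end of the chain, the charge on C8 at the transition state of the substituted carbon at nitrogen path, -0.12 e, and that at the transition state of the substituted carbon at carbon path, -0.12 e, are about the same. The substituted carbon at nitrogen path puts on the alkene carbons a charge of -0.39 e on C4 at the transition state of the substituted carbon at nitrogen path and a charge of 0.25 e on C5. The substituted carbon at carbon path puts on them a charge of -0.35 e on C4 at the transition state of the substituted carbon at carbon path and a charge of 0.21 e on C5. The atom bearing the phenyl group remains: the charge on N7 at the transition state of the substituted carbon at nitrogen path, -0.24 e, is more negative than that at the transition state of the substituted carbon at carbon path, -0.20 e. Does the charge on N7 at the transition state go along with the barrier here?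

In this pair the lower barrier in electronic energy above the separated molecules at ωB97M-V/def2-TZVP//B3LYP-D3(BJ)/def2-SVP in the gas phase goes with the more negative charge on N7 at the transition state.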